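The alkyne `[CH:3]#[C:5]C(F)(F)F` carries a trifluoromethyl group on its inner carbon, C5, and a single hydrogen on its terminal carbon, C3. Its partner, `Cl[B:8](Cl)[Cl:1]`, is boron trichloride: B8 bears three chlorine atoms, and Cl1 is the one that reacts. The step as drawn is `FC(F)(F)[C:5]#[CH:3].Cl[B:8](Cl)[Cl:1]>>FC(F)(F)/[C:5](=[CH:3]/[Cl:1])[B:8](Cl)Cl`. As drawn, from left to right, this step is a haloboration of an alkyne, boron and the halogen adding to one side over four centres. C5, C3, Cl1 and B8 are the four centres. The product `FC(F)(F)/[C:5](=[CH:3]/[Cl:1])[B:8](Cl)Cl` is a chlorinated alkene: C5 bears the trifluoromethyl group and B8, which carries two chlorine atoms, while C3 bears Cl1 and the hydrogen. Two bonds are new on the product side: C5-B8, between the inner carbon and boron, and C3-Cl1, between the terminal carbon and chlorine. One bond is gone, B8-Cl1, as Cl1 passes from boron to C3. C5-C3 is a triple bond in the alkyne and a double bond in the product. Across that double bond, the drawing places B8 and Cl1 cis to each other and the trifluoromethyl group trans to Cl1. Electronic energies in the gas phase are used throughout; only the level of the energy changes: the geometries are those of B3LYP-D3(BJ)/def2-SVP; reaction energies are differences between the separate, relaxed molecules of the two sides. This step's reaction energy is -25.7 kcal/mol at B3LYP-D3(BJ)/def2-SVP and -21.8 kcal/mol at B3LYP-D3(BJ)/def2-TZVP, a shift of +3.9 kcal/mol. Within the class, over 62 counted steps, the same change of level shifts the reaction energy by +3.1 kcal/mol in the median, by +2.4 kcal/mol to +4.0 kcal/mol in eight of ten; this step, one of those counted, lies inside that span. For a further step of this class, its reaction energy at B3LYP-D3(BJ)/def2-SVP plus 3.1 kcal/mol stands for the one at B3LYP-D3(BJ)/def2-TZVP, give or take 0.9 kcal/mol (how far the span above reaches from its median); such a margin covers the move from one level to the other and says nothing of the error left at the second. On this step: -25.7 kcal/mol plus 3.1 kcal/mol gives -22.6 kcal/mol, against -21.8 kcal/mol at B3LYP-D3(BJ)/def2-TZVP; 0.8 kcal/mol apart, inside the margin.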